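`[CH2:8]=[S+:7][O-:3].c1ccc(C[C:1]#[CH:2])nc1`

The bonds to make are C8-C1 and O3-C2, and we read them off `[CH2:8]=[S+:7][O-:3].c1ccc(C[C:1]#[CH:2])nc1>>c1ccc(C[C:1]2=[CH:2][O:3][S:7][CH2:8]2)nc1`. Nothing is drawn as broken outright, though C8-S7 drops to a single bond, and C1-C2 is drawn triple on the left and double on the right. As drawn, from left to right, this step is a 1,3-dipolar cycloaddition of a sulfine (a thiocarbonyl oxide) to an alkyne. Partner A is `[CH2:8]=[S+:7][O-:3]`, which bears O3, S7 and C8, and partner B is `[CH:2]#[C:1]Cc1ccccn1`, which bears C1 and C2.

Let us look at what sits on these atoms. C8 is a methylene end joined to S7, S7 carries the formal positive charge, and O3 carries the formal negative charge. On the other side, C2 bears one hydrogen, while C1 bears a methylene group that leads to a six-membered ring holding one nitrogen. On the right, C1, C2, O3, S7 and C8 make up a ring of five atoms.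

So we have questions for the board. How far apart are the closing atoms at the saddle point? How much of each new bond exists there? Which partner gives electrons? How high is the climb, and where does the step end?

The optimised saddle point, which has a single imaginary frequency of 476i cm-1, shows C8-C1 at 2.16 Å and O3-C2 at 2.21 Å at the transition state. The closed ring has C8-C1 at 1.51 Å at the product end of the path and O3-C2 at 1.35 Å. To say how far the bonds have come, we need a scale: the bond orders are of Wiberg's kind, in the IAO basis and the charges are IAO charges, at B3LYP-D3(BJ)/def2-SVP. On that scale, C8-C1 stands at 37% of its change in bond order at the transition state, and O3-C2 stands at 27% of its change in bond order. The two forming bonds have made 32% of their change in bond order on average, and this is an early transition state. Inside the partners we find a C8-S7 bond order of 1.37 at the transition state, a C1-C2 bond order of 2.48 and an S7-O3 bond order of 1.17.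

Does the path pause anywhere between its two ends? Along the path the bonds change in one stage.

Now, which way do electrons go? The gap from the HOMO of partner B to the LUMO of partner A at B3LYP-D3(BJ)/def2-SVP, 4.7 eV, is smaller than the gap from the HOMO of partner A to the LUMO of partner B at B3LYP-D3(BJ)/def2-SVP, 6.3 eV. The charges at the saddle point speak to the same question: partner B has given up 0.06 e of charge at the transition state, and partner A has taken up 0.06 e of charge at the transition state.

That leaves the energies. Energies are given in electronic energy at ωB97M-V/def2-TZVP//B3LYP-D3(BJ)/def2-SVP in the gas phase and a barrier is counted from the complex of the two partners, unless something else is named. The calculation gives a 27.4 kcal/mol barrier above the complex of the two partners, in electronic energy at ωB97M-V/def2-TZVP//B3LYP-D3(BJ)/def2-SVP in the gas phase. The step closes with a reaction energy that comes to -46.9 kcal/mol between the minima at the two ends of the path, in electronic energy at ωB97M-V/def2-TZVP//B3LYP-D3(BJ)/def2-SVP in the gas phase.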